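`O=[C:5]1[CH:9]=[C:1](O)[CH2:4]1`

Take the bonds C4-C5, C4-C1, C1-C9 and C5-C9 and find them in the drawing: `O=[C:5]1[CH:9]=[C:1](O)[CH2:4]1>>O=[C:5]=[CH:9][C:1](O)=[CH2:4]`. What changes in this step is this: a carbon-carbon bond breaks, two carbon-carbon single bonds become double bonds and a carbon-carbon double bond becomes a single bond; the class of this step holds steps that start from one molecule, taken from a public data set and computed anew, that share one pattern of such changes with it. For the class it counts which bonds change and which of them share an atom, nothing else in the molecule; no member has more than 10 non-hydrogen atoms.

What are you looking at on the left? A ring of four carbon atoms, and you can walk it once: C5, C9, C1, C4 and back to C5. C5 is a ketone carbon and carries the doubly bonded oxygen. C9 bears one hydrogen and shares the ring's double bond with C1. C1 bears the hydroxyl group. C4 is a methylene carbon with its two hydrogens, and it ties C1 to C5. Which bond goes? C4-C5, between the methylene carbon and the ketone carbon, breaks, and the ring opens. Does a new bond form between atoms that were apart? No: the other changes all lie in bonds already there. What do you get on the right? An open chain. C5-C9 rises to a double bond, and C5, with its oxygen, is now the central carbon of a ketene. C1-C9 drops to a single bond, which joins that ketene to the rest of the chain. C4-C1 rises to a double bond, and C4 is now a methylene end on C1, the carbon with the hydroxyl group. And the saddle point between the two? There the reacting atoms C1, C4, C5 and C9 form a ring of four atoms.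

The two barriers told here count from the minimum at the reactant end of the path; in this class one molecule passes through the saddle point; all at B3LYP-D3(BJ)/def2-SVP, geometries and harmonic frequencies too, as an ideal gas at 298.15 K and 1 atm. To the electronic barrier are added the changes in zero-point energy and thermal enthalpy and the entropy term, which is minus the temperature times the change in entropy. -1.6 kcal/mol: that is the correction of this step, whose barrier is 21.5 kcal/mol in electronic energy and 19.9 kcal/mol in free energy. The class is counted over 35 steps: their median correction is -1.6 kcal/mol, and four in five of them fall between -2.6 kcal/mol and -1.0 kcal/mol; the step told here lies inside that range. On a further step of the class take 1.6 kcal/mol off the electronic barrier and keep a margin of 1.0 kcal/mol: that held in at least four of five counted steps. Checked on this step itself: 19.9 kcal/mol from the rule, 19.9 kcal/mol from the calculation, a distance of 0.0 kcal/mol, inside the margin.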